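At the reactant end of the path stands `CC(C)(C)[C@@H:1]1[CH2:8][C@H:4]2[CH:5]=[CH:11][C@@H:10]1[CH:9]=[CH:6]2`, with every bond of the bicyclic skeleton in place. The whole step as drawn is `CC(C)(C)[C@@H:1]1[CH2:8][C@H:4]2[CH:5]=[CH:11][C@@H:10]1[CH:9]=[CH:6]2>>CC(C)(C)[CH:1]=[CH2:8].[cH:4]1[cH:5][cH:11][cH:10][cH:9][cH:6]1`. The step drawn here, read from left to right, is a retro-Diels-Alder loss of an alkene from a bicyclooctadiene to an arene.

The labels carry the reading of the structure. C4 and C10 are the two bridgehead carbons, and three two-carbon bridges join them. One bridge runs through C5 and C11, which share a double bond; a second runs through C6 and C9, which share another. The third bridge is saturated: C8 is a methylene carbon bonded to C4, and C1 is bonded to C10 and carries the tert-butyl group. On the right of the arrow the skeleton has come apart into two molecules. C4-C8 and C10-C1 break in this step. C1-C8 rises to a double bond, which gives the alkene with its tert-butyl group on C1. The bridgeheads and the two unsaturated bridges, C4, C5, C11, C10, C9 and C6, already form one six-membered ring in the reactant, and that ring is what remains as benzene. The carbons of the tert-butyl group take part in no change of bond.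

What remains open lies along the path: how high it climbs, where its highest point stands, and how the two breaking bonds share the stretch in which they change. Two conventions apply from here on. What follows is electronic energy at B3LYP-D3(BJ)/def2-SVP in the gas phase wherever nothing else is named, with each barrier counted from the minimum at the reactant end of the path. By bond order is meant the Wiberg bond order in the IAO basis, by charge the IAO charge.

What lengths and bond orders do C4-C8 and C10-C1 have near the start of the stretch in which the bonds change? At 4% of the stretch of the path in which the bonds change the electronic energy at B3LYP-D3(BJ)/def2-SVP in the gas phase is 9.2 kcal/mol above the minimum at the reactant end of the path, with C4-C8 at 1.66 Å (bond order 0.91), C10-C1 at 1.79 Å (0.85).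

Do C4-C8 and C10-C1 change together or one after the other? C4-C8 is half changed at 46% of the stretch of the path in which the bonds change, and C10-C1 is half changed at 43% of that stretch.

Where does the transition state lie? The transition state comes at 44% of that stretch, and judged by how far the bond changes have come, the transition state is central.

How high does the path stand at that saddle point? The calculation gives a 28.9 kcal/mol barrier in electronic energy above the minimum at the reactant end of the path at B3LYP-D3(BJ)/def2-SVP in the gas phase. Beside it stands a 36.2 kcal/mol barrier in electronic energy above the minimum at the reactant end of the path at ωB97M-V/def2-TZVP//B3LYP-D3(BJ)/def2-SVP in the gas phase.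

How many stages does the path have? The path runs in one stage.

The atoms to watch now are C4 and C10 on the ring side, and C8 and C1 on the alkene side. At 51% of the stretch of the path in which the bonds change the electronic energy at B3LYP-D3(BJ)/def2-SVP in the gas phase is 28.1 kcal/mol above the minimum at the reactant end of the path, with C4-C8 at 2.13 Å (bond order 0.40), C10-C1 at 2.23 Å (0.36). At 51% of that stretch the path is not yet at its end: the energy there lies 40.8 kcal/mol above the minimum at the product end of the path. The calculation finds a reaction energy of -12.7 kcal/mol in electronic energy between the minima at the two ends of the path at B3LYP-D3(BJ)/def2-SVP in the gas phase.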